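Two bonds have to break in `C=CC(=O)[C@@H]1C[C@@H:1]2[CH:3]=[N:7][C@H:9]1[N:2]=[N:5]2>>C=CC(=O)[C@@H]1C[CH:1]=[CH:3][N:7]=[CH:9]1.[N:5]#[N:2]`: C1-N5 and N2-C9. No bond has to be made between atoms that start apart. What remains is a change among bonds already present. C1-C3 rises to a double bond, C9-N7 rises to a double bond, N7-C3 drops to a single bond, and N5-N2 rises to a triple bond. The side chain with its carbonyl group stands on the ring carbon next to C9 and keeps all its bonds. The bridge of N2 and N5 leaves as `N#N`, and the ring remains as `C=CC(=O)[C@H]1C=NC=CC1`.

The step drawn here, read from left to right, is a retro-Diels-Alder loss of dinitrogen from the bicyclic adduct of an azine and an alkene.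

How high is the saddle point between these two ends, and does its height stay one number when the kind of energy, the method and the medium are varied?

A height needs a convention: barriers are counted from the reactant at its lowest located minimum; unless something else is named they are given in electronic energy, in the gas phase, at ωB97M-V/def2-TZVP//B3LYP-D3(BJ)/def2-SVP. For this saddle point the calculation finds a barrier in electronic energy above the reactant at its lowest located minimum at ωB97M-V/def2-TZVP//B3LYP-D3(BJ)/def2-SVP in the gas phase that comes to 11.4 kcal/mol.

What do the zero-point vibrations make of that? Next comes a barrier in electronic energy with zero-point energy above the reactant at its lowest located minimum at ωB97M-V/def2-TZVP//B3LYP-D3(BJ)/def2-SVP in the gas phase that comes to 9.5 kcal/mol. Which number belongs to the enthalpy? Here the step has a barrier in enthalpy above the reactant at its lowest located minimum at ωB97M-V/def2-TZVP//B3LYP-D3(BJ)/def2-SVP in the gas phase that comes to 9.7 kcal/mol. And the free energy? The saddle point stands at a barrier in free energy (harmonic, 1 atm) above the reactant at its lowest located minimum at ωB97M-V/def2-TZVP//B3LYP-D3(BJ)/def2-SVP in the gas phase that comes to 9.2 kcal/mol.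

How are the soft vibrations handled? The treatment of low modes after Grimme places each vibration's entropy between that of a harmonic oscillator and that of a free rotor, the softer the vibration the closer to the rotor, while zero-point energy and enthalpy stay harmonic. With this treatment the step has a barrier in free energy (low modes after Grimme, 1 atm) above the reactant at its lowest located minimum at ωB97M-V/def2-TZVP//B3LYP-D3(BJ)/def2-SVP in the gas phase that comes to 9.2 kcal/mol.

What does the standard state change? The calculation arrives at a barrier in free energy (harmonic, 1 M) above the reactant at its lowest located minimum at ωB97M-V/def2-TZVP//B3LYP-D3(BJ)/def2-SVP in the gas phase that comes to 9.2 kcal/mol. The remaining combination is a barrier in free energy (low modes after Grimme, 1 M) above the reactant at its lowest located minimum at ωB97M-V/def2-TZVP//B3LYP-D3(BJ)/def2-SVP in the gas phase that comes to 9.2 kcal/mol.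

Does the method move the height? The structures stay as they are, and only the energy is evaluated anew. Here, keeping the structures of the saddle point and of the minima on both sides as B3LYP-D3(BJ)/def2-SVP gave them, the barrier in electronic energy above the reactant at its lowest located minimum in the gas phase is 7.7 kcal/mol at B3LYP-D3(BJ)/def2-SVP, 10.5 kcal/mol at PBE0-D3(BJ)/def2-TZVP, 12.7 kcal/mol at ωB97X-D/def2-SVP, 11.5 kcal/mol at ωB97X-D/def2-TZVP and 11.4 kcal/mol at ωB97M-V/def2-TZVP. Each method can also be set against the one that supplied the geometries. Taking them in turn, set against B3LYP-D3(BJ)/def2-SVP, PBE0-D3(BJ)/def2-TZVP//B3LYP-D3(BJ)/def2-SVP raises the barrier, counted from the reactant at its lowest located minimum, by 2.8 kcal/mol, both in electronic energy in the gas phase. Next, set against B3LYP-D3(BJ)/def2-SVP, ωB97X-D/def2-SVP//B3LYP-D3(BJ)/def2-SVP raises the barrier, counted from the reactant at its lowest located minimum, by 5.0 kcal/mol, both in electronic energy in the gas phase. Then, set against B3LYP-D3(BJ)/def2-SVP, ωB97X-D/def2-TZVP//B3LYP-D3(BJ)/def2-SVP raises the barrier, counted from the reactant at its lowest located minimum, by 3.8 kcal/mol, both in electronic energy in the gas phase.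

What does a surrounding continuum do? For the polar medium, going from the gas phase to a conductor-like polarizable continuum model of acetonitrile at B3LYP-D3(BJ)/def2-SVP, in electronic energy, raises the barrier, counted from the reactant at its lowest located minimum, by 1.8 kcal/mol. With the second model of that medium, going from the gas phase to the SMD (solvation model based on density) continuum model of acetonitrile at B3LYP-D3(BJ)/def2-SVP, in electronic energy, raises the barrier, counted from the reactant at its lowest located minimum, by 2.4 kcal/mol. For the remaining medium, going from the gas phase to the SMD (solvation model based on density) continuum model of toluene at B3LYP-D3(BJ)/def2-SVP, in electronic energy, raises the barrier, counted from the reactant at its lowest located minimum, by 1.3 kcal/mol.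

Where does the step lead, once the two nitrogens have gone? The path ends on a reaction energy in electronic energy between the minima at the two ends of the path at B3LYP-D3(BJ)/def2-SVP in the gas phase that comes to -31.7 kcal/mol. Beside it stands a reaction energy in electronic energy between the minima at the two ends of the path at ωB97M-V/def2-TZVP//B3LYP-D3(BJ)/def2-SVP in the gas phase that comes to -33.6 kcal/mol.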